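How high is the barrier when these two molecules react, `FC(F)(F)c1ccc([N:6]=[N+:8]=[N-:4])cc1.C/[CH:2]=[CH:3]\OC(F)(F)F>>C[C@@H:2]1[N:4]=[N:8][N:6](c2ccc(C(F)(F)F)cc2)[C@@H:3]1OC(F)(F)F`, and what does the transition state look like?

The forecaster thought of the trifluoromethyl group on the aryl ring: it should lower the empty orbital of that molecule and make it the better acceptor. Let us name the players before following that thought any further. As drawn, from left to right, this step is a 1,3-dipolar cycloaddition of an azide to an alkene. Partner A is `[N-:4]=[N+:8]=[N:6]c1ccc(C(F)(F)F)cc1`, which bears N4, N6 and N8, and partner B is `C/[CH:2]=[CH:3]\OC(F)(F)F`, which bears C2 and C3.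

Read the drawing slowly. N6 carries the aryl ring, N8 stands in the middle of the three nitrogens, and N4 stands at the end of the chain. C2 carries the methyl group, and C3 carries the trifluoromethoxy group. The bonds that form are N6-C3 and N4-C2, so a ring of five atoms closes, with N6, N8, N4, C2 and C3 as its members.

Now back to the forecaster. To the forecaster, the oxygen on C3 would still push up the occupied orbital of partner B, even though three fluorines weaken it as a donor. The forecaster argued that this orbital should have its larger coefficient on C2, and that partner A should accept best at N4. The forecaster concluded that N4-C2 should be the more advanced and shorter forming bond, and that N6-C3 should be noticeably longer. For the energy, the forecaster assumed that partner A must bend and that partner B must pyramidalize. It reasoned that this distortion should cost energy even with a good pairing of orbitals. The forecaster judged that the two partners were not strongly polarized towards a stepwise extreme, so the transition state should sit around the middle of the path.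

Now let us go to the calculation, beginning with the shape of the path. It locates a saddle point with a single imaginary frequency of 395i cm-1, and the path has a single stage. The optimised saddle point has N6-C3 at 2.19 Å at the transition state. The forecast of 2.32 Å for N6-C3 turned out 0.13 Å too long, which counts as a hit. Then comes N4-C2 at 2.06 Å. The forecast of 2.08 Å for N4-C2 turned out 0.02 Å too long, which counts as a hit. For comparison, the finished ring has N6-C3 at 1.43 Å at the product end of the path and N4-C2 at 1.48 Å.

How far have these bonds come? By bond order is meant the Wiberg bond order in the IAO basis, by charge the IAO charge, at B3LYP-D3(BJ)/def2-SVP. At the saddle point the forming bonds carry a bond order of 0.30 for N6-C3 at the transition state and a bond order of 0.40 for N4-C2. N6-C3 stands at 29% of its change in bond order, and N4-C2 stands at 40% of its change in bond order. The ring bonds brought in by the partners show a bond order of 1.37 for N6-N8, a bond order of 1.48 for C3-C2 and a bond order of 2.08 for N4-N8. The two forming bonds have made 35% of their change in bond order on average. The blind forecast that the transition state would be central does not hold: the saddle point is early.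

Energies come next. The setting, unless another is named: enthalpy, ωB97M-V/def2-TZVP//B3LYP-D3(BJ)/def2-SVP, the gas phase, with a barrier measured from the complex of the two partners. Consider the orbitals of the two partners on their own. Partner A has the HOMO of partner A at -6.8 eV at B3LYP-D3(BJ)/def2-SVP and the LUMO of partner A at -1.7 eV at B3LYP-D3(BJ)/def2-SVP. Partner B has the HOMO of partner B at -7.0 eV at B3LYP-D3(BJ)/def2-SVP and the LUMO of partner B at 0.2 eV at B3LYP-D3(BJ)/def2-SVP. The gap from the HOMO of partner A to the LUMO of partner B at B3LYP-D3(BJ)/def2-SVP, 7.0 eV, is larger than the gap from the HOMO of partner B to the LUMO of partner A at B3LYP-D3(BJ)/def2-SVP, 5.4 eV. At the saddle point, partner B has given up 0.10 e of charge at the transition state, and partner A has taken up 0.10 e of charge at the transition state.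

What does it cost to bring the partners into that shape? The 23.6 kcal/mol of electronic energy to distort partner A, the 9.6 kcal/mol of electronic energy to distort partner B and the electronic interaction energy of -18.8 kcal/mol between them add up to the barrier of 14.4 kcal/mol in electronic energy above the separated molecules at B3LYP-D3(BJ)/def2-SVP in the gas phase. Once the ring has closed, the step ends with a reaction energy of -26.4 kcal/mol between the minima at the two ends of the path, in enthalpy at ωB97M-V/def2-TZVP//B3LYP-D3(BJ)/def2-SVP in the gas phase.

That leaves your first question, the climb itself. The calculation has a barrier of 25.7 kcal/mol above the complex of the two partners, in enthalpy at ωB97M-V/def2-TZVP//B3LYP-D3(BJ)/def2-SVP in the gas phase. The blind forecast of 20.0 kcal/mol for the barrier in enthalpy above the complex of the two partners at ωB97M-V/def2-TZVP//B3LYP-D3(BJ)/def2-SVP in the gas phase turned out 5.7 kcal/mol too low.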